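Which bonds have to be made and broken, and between which labelled atoms, in `CC(C)[C:6]1=[CH:2][C:4](=O)[C@@H:1]1C#N>>CC(C)/[C:6]([CH:2]=[C:4]=O)=[CH:1]\C#N`?

As drawn, from left to right, this step is an electrocyclic ring opening of a cyclobutenone to a vinylketene.

The one bond that has to be broken is C4-C1, and no new connection between two atoms has to be made. Three other bonds change their order: C4-C2 rises to a double bond, C6-C1 rises to a double bond, and C2-C6 drops to a single bond.

The reactant is a neutral molecule with one ring of four carbon atoms, joined in the order C1, C6, C2, C4 and back to C1. The ring holds one carbon-carbon double bond, C2-C6, and one carbonyl group, whose carbon is C4 and whose oxygen stands outside the ring. C1 is the saturated ring atom: it is bonded to C4 and C6, bears a hydrogen and the cyano group, and is drawn as a stereocentre of defined configuration. C6 bears the isopropyl group, and C2 bears a hydrogen. The bond to be broken therefore joins the carbonyl carbon to the carbon that carries the cyano group, and it lies opposite C2-C6 in the ring. Reactant and product are isomers, and every substituent stays on its atom.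

The product has no ring. New in it is the ketene unit, in which C4 is doubly bonded to both C2 and the oxygen, and the double bond C6-C1. C1 now bears its hydrogen and the cyano group on a doubly bonded carbon and is no longer a stereocentre; as drawn, the cyano group stands cis to the isopropyl group across C6-C1.

In this class one molecule passes through the saddle point; level, geometries and harmonic frequencies: B3LYP-D3(BJ)/def2-SVP, gas phase; both barriers count from the minimum at the reactant end of the path. Vibrations keep half a quantum each even at absolute zero: the zero-point energy; its change on the way to the saddle point goes into the barrier. A correction of -1.4 kcal/mol leads from 17.6 kcal/mol in electronic energy to 16.2 kcal/mol with zero-point energy. 96 reactions counted for the class: a median correction of -1.6 kcal/mol, four in five between -1.8 kcal/mol and -1.4 kcal/mol. For a further reaction of the class: its electronic barrier less 1.6 kcal/mol, margin 0.2 kcal/mol: enough in at least four of five counted reactions. 17.6 kcal/mol less 1.6 kcal/mol leaves 16.0 kcal/mol; computed: 16.2 kcal/mol; the gap, 0.2 kcal/mol, lies inside the margin.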